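`Fc1c(F)c(F)c([C:1]2=[CH:6][C@@H:4]3O[C@H:9]2[CH:8]=[CH:2]3)c(F)c1F`

A pentafluorophenyl group sits on C1, and C1 is joined directly to the bridgehead carbon C9, in the reaction `Fc1c(F)c(F)c([C:1]2=[CH:6][C@@H:4]3O[C@H:9]2[CH:8]=[CH:2]3)c(F)c1F>>Fc1c(F)c(F)c(-[c:1]2[cH:6][cH:4]o[cH:9]2)c(F)c1F.[CH:2]#[CH:8]`.

The step drawn here, read from left to right, is a retro-Diels-Alder loss of an alkyne from a 7-oxanorbornadiene to a furan.

What does each reacting atom carry in the reactant? C4 and C9 are the two bridgeheads. Each bears one hydrogen and a bond to the bridging oxygen. Two carbon bridges link them as well. In the one bridge, C6 is bonded to C4, C1 is bonded to C9, and C6-C1 is the double bond. C6 bears one hydrogen, whereas C1 bears the aryl group and no hydrogen. In the other bridge, C2 is bonded to C4, C8 is bonded to C9, and C8-C2 is the double bond. C2 and C8 each bear one hydrogen and no other group. The five fluorines all stand on the aryl ring, and none stands on a reacting atom.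

Which bonds are lost? Two single bonds break: C4-C2 and C9-C8. They are the two links between the bridgeheads and the unsubstituted bridge. The bridging oxygen keeps its bonds to C4 and C9, and the aryl group stays on C1.

What becomes of the two fragments? C8-C2 rises to a triple bond, and these two carbons, each with its one hydrogen, make up acetylene, `C#C`. In the other fragment, C4-C6 rises to a double bond, C1-C9 rises to a double bond, and C6-C1 drops to a single bond. The oxygen, C4, C6, C1 and C9 now form the five-membered furan ring of `Fc1c(F)c(F)c(-[c:1]2[cH:6][cH:4]o[cH:9]2)c(F)c1F`, in which C4, C6 and C9 each bear one hydrogen and C1 bears the aryl group.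

Counted from the reactant at its lowest located minimum; in this class one molecule passes through the saddle point; all at B3LYP-D3(BJ)/def2-SVP in the gas phase, the geometries and harmonic frequencies too.

The energy that vibrations keep at absolute zero, the zero-point energy, differs between starting point and saddle point: that difference is added.

The barrier goes from 36.6 kcal/mol in electronic energy to 33.4 kcal/mol with zero-point energy: by -3.2 kcal/mol.

Four in five of 196 counted reactions of the class show a correction from -3.4 kcal/mol to -2.3 kcal/mol, median -2.9 kcal/mol.

Among these reactions a correction of -2.9 kcal/mol brought the electronic barrier to the one with zero-point energy, within a margin of 0.6 kcal/mol, in at least four cases in five.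

What the median correction gives here, 33.7 kcal/mol, misses the computed 33.4 kcal/mol by 0.3 kcal/mol: inside the margin.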